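How high is the barrier when `[CH2:9]=[CH:1][C@H:5]([O:4][C:8]#[N:2])c1ccc(C(=O)OC)cc1` rearranges to `COC(=O)c1ccc(/C=C/CN=C=O)cc1`, and what does the transition state look like?

Let us take this slowly, and start with what the forecaster could see. It had the two structures, the list of bonds that change, the level and the medium. It had no number from the calculation, so energies, lengths and bond orders all stayed hidden from it.

You can read the same structures yourself. In the reactant, C5 carries the aryl ring with its para ester group. C5 also carries O4 and C1, and C1 shares a double bond with C9. O4 leads on to C8, and C8 is joined to N2 by a triple bond. In the product, C9 is a methylene end bonded to N2, C5 and C1 share the double bond, and N2, C8 and O4 make up the isocyanate group. The reacting atoms form a ring of six atoms: O4, C5, C1, C9, N2 and C8. N2-C9 forms and O4-C5 breaks. C5-C1 rises to a double bond, C1-C9 drops to a single bond, and C8-O4 rises to a double bond. The triple bond between C8 and N2 is drawn as a double bond in the product.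

Now follow the forecaster's line of thought. The forecaster reasoned that the aryl ring on C5 would assist the break of the carbon-oxygen bond. It thought that the para ester group would temper that assistance without removing it. The forecaster expected the new double bond to gain conjugation with the ring. It also assumed that the isocyanate would be favoured over the cyanate. The forecaster argued that both effects would push the barrier down. From these effects it inferred a figure for the barrier.

For the geometry, the forecaster pictured a somewhat dissociative ring. The breaking bond O4-C5 should be stretched past its normal length. The forming bond N2-C9 should be slightly longer still. The forecaster judged that both bonds would be about equally developed at the saddle point. It thought that the energy released would pull the structure toward the reactant only mildly. The forecaster concluded that the transition state would be central.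

Now we leave the forecast and turn to the calculation. What follows is electronic energy at PBE0-D3(BJ)/def2-TZVP on geometries from B3LYP-D3(BJ)/def2-SVP in the gas phase wherever nothing else is named, with each barrier counted from the reactant at its lowest located minimum. The path runs in one stage. The step as a whole carries a reaction energy of -35.1 kcal/mol in electronic energy between the separate, relaxed molecules of the two sides at PBE0-D3(BJ)/def2-TZVP//B3LYP-D3(BJ)/def2-SVP in the gas phase.

Next comes the height of the saddle point, which we can follow across several methods. With the saddle point and the minima on both sides kept as optimised at B3LYP-D3(BJ)/def2-SVP, the barrier in electronic energy above the reactant at its lowest located minimum in the gas phase comes to 9.7 kcal/mol at B3LYP-D3(BJ)/def2-SVP, 8.4 kcal/mol at B3LYP-D3(BJ)/6-31G(d), 15.2 kcal/mol at ωB97M-V/def2-TZVP, 16.8 kcal/mol at ωB97X-D/def2-SVP and 11.1 kcal/mol at PBE0-D3(BJ)/def2-TZVP. The blind forecast of 20.0 kcal/mol for the barrier in electronic energy above the reactant at its lowest located minimum at PBE0-D3(BJ)/def2-TZVP//B3LYP-D3(BJ)/def2-SVP in the gas phase lies 8.9 kcal/mol over the calculated value.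

Let us look at the breaking bond. It begins with an O4-C5 distance of 1.48 Å at the reactant end of the path, and the optimised structure has an O4-C5 distance of 1.99 Å at the transition state. The forecast of 2.00 Å for O4-C5 is 0.01 Å longer than the calculated value and counts as a hit.

The other side of the ring holds the new bond. This bond ends with an N2-C9 distance of 1.44 Å at the product end of the path, and the saddle point has an N2-C9 distance of 2.67 Å at the transition state. The forecast of 2.10 Å for N2-C9 is 0.57 Å shorter than the calculated value.

That leaves the look of the transition state, and for this we need a measure of bonding and of charge. Bond orders are Wiberg bond orders in the IAO basis and charges are IAO charges, at B3LYP-D3(BJ)/def2-SVP. Among the four other bonds of the ring, the saddle point has a C8-O4 bond order of 1.45 at the transition state and an N2-C8 bond order of 2.46. Beside them stand a C5-C1 bond order of 1.26 and a C1-C9 bond order of 1.71.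

The charges on the two heteroatom ends of the ring are worth a glance too. O4 goes from a charge of -0.30 e on O4 at the reactant end of the path to a charge of -0.40 e on O4 at the transition state. At the other end of the ring, N2 goes from a charge of -0.31 e on N2 at the reactant end of the path to a charge of -0.40 e on N2 at the transition state.

Finally, we come to the two bonds that are made and broken. The saddle point has an N2-C9 bond order of 0.11 and an O4-C5 bond order of 0.37. Set against the full change, N2-C9 has made 11% of its change in bond order. For the breaking bond, O4-C5 has made 56% of its change in bond order. The two bonds are thus less evenly developed than the forecaster expected, with the breaking bond ahead of the forming one. On average the two forming and breaking bonds stand at 34% of their change in bond order. The blind forecast that the transition state would be central does not hold: the transition state is early. With the geometries unchanged, a better level, ωB97M-V/def2-TZVP, gives this step a reaction energy of -29.1 kcal/mol.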